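`FC(F)(F)/[CH:8]=[CH:2]/[CH:5]=[CH2:9].O=C1OC(=O)[CH:1]=[CH:7]1`

Look at the two dienes and you will find one difference: the group on C8. In `C=C/C=C/C(F)(F)F` that group is trifluoromethyl, in `C=C/C=C/C` it is methyl, and both dienes meet the same partner, `O=C1C=CC(=O)O1`. Where does the group sit relative to the reacting atoms? Directly on one of them, as you can read from the labels in `FC(F)(F)/[CH:8]=[CH:2]/[CH:5]=[CH2:9].O=C1OC(=O)[CH:1]=[CH:7]1>>O=C1OC(=O)[C@@H:1]2[C@@H:8](C(F)(F)F)[CH:2]=[CH:5][CH2:9][C@H:7]12`. Two bonds form: C8-C1 at the end of the diene that carries the group, and C9-C7 at the other end. So the group stands on an atom that gains a bond.

That gives you some questions to keep in mind. How high is each barrier? How far has each new bond come at the transition state? What charge sits on C8? And where does each reaction end?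

Before you meet an energy, note that unless something else is named, an energy here is an electronic energy at ωB97M-V/def2-TZVP on geometries from B3LYP-D3(BJ)/def2-SVP in the gas phase, and a barrier is counted from the separated molecules. The members are compared by their exo transition states, and the endo ones are left out. Now the barrier. In the calculation, from the methyl member to the trifluoromethyl member the barrier in electronic energy above the separated molecules at ωB97M-V/def2-TZVP//B3LYP-D3(BJ)/def2-SVP in the gas phase goes up by 5.7 kcal/mol, from 13.1 kcal/mol to 18.8 kcal/mol.

Next, open up each transition state. For this part, by bond order is meant the Wiberg bond order in the IAO basis, by charge the IAO charge, at B3LYP-D3(BJ)/def2-SVP. Where on the path does each member stand? The transition state is early in both members. Start with C8-C1, the bond at the changed atom, then take C9-C7 at the other end of the diene, and compare the reacting atoms as well. What do you find? The two members are about the same in the share of its change in bond order that C9-C7 has made, the share of its change in bond order that C8-C1 has made, the charge on C9, the charge on C7 and the charge on C1, all at the transition state.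

Now turn to C8 itself, the atom that carries the group. What charge does it hold? The charge on C8 at the transition state of the trifluoromethyl member, -0.16 e, is more negative than that at the transition state of the methyl member, -0.06 e.

Where does the step end? In each product, C1, C8, C2, C5, C9 and C7 make a ring of six atoms, and C5-C2 rises to a double bond, while C8-C2, C5-C9 and C1-C7 drop to single bonds. What energy goes with that change? The reaction energy in electronic energy between the separate, relaxed molecules of the two sides at ωB97M-V/def2-TZVP//B3LYP-D3(BJ)/def2-SVP in the gas phase for the trifluoromethyl member, -47.7 kcal/mol, is lower than that for the methyl member, -45.3 kcal/mol.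

One question remains for you: how far does the effect on the barrier hang on the level of theory? The barrier in electronic energy above the separated molecules at B3LYP-D3(BJ)/def2-SVP in the gas phase for the trifluoromethyl member, 11.1 kcal/mol, is higher than that for the methyl member, 5.8 kcal/mol.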